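Two bonds have to be made in `C[N-:1][N+:8]#[C:3]C1CCCC1.COC(=O)[C:5]#[N:7]>>COC(=O)[c:5]1[n:1](C)[n:8][c:3](C2CCCC2)[n:7]1`: C3-N7 and N1-C5. As drawn, no bond has to be broken. C3-N8 and N7-C5 are triple bonds in the two partners and ring bonds in the product. As drawn, from left to right, this step is a 1,3-dipolar cycloaddition of a nitrile imine to a cyano group.

One partner, `C[N-:1][N+:8]#[C:3]C1CCCC1`, carries a methyl group on N1, which bears the formal negative charge, and a cyclopentyl ring on C3; N8 between them bears the formal positive charge. The other partner, `COC(=O)[C:5]#[N:7]`, has an ester group on C5 and ends in N7. The product `COC(=O)[c:5]1[n:7][c:3](C2CCCC2)[n:8][n:1]1C` holds a five-membered ring. Walking round that ring, C5 is joined to N1, N1 to N8, N8 to C3, C3 to N7 and N7 back to C5. N1 keeps its methyl group, C3 keeps its cyclopentyl ring and C5 keeps its ester group, so each substituent ends up on the atom where it began.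

Two notes on the numbers to come. The setting, unless another is named: electronic energy, B3LYP-D3(BJ)/def2-SVP, the gas phase, with a barrier measured from the complex of the two partners. Bond orders are Wiberg bond orders in the IAO basis and charges are IAO charges.

Now to the path itself. The pairs to watch are C3 with N7 and N1 with C5: 1% into the stretch of the path in which the bonds change, the electronic energy at B3LYP-D3(BJ)/def2-SVP in the gas phase stands at 5.9 kcal/mol above the complex of the two partners; C3-N7 is 2.56 Å long (bond order 0.07), N1-C5 is 2.55 Å long (0.08). C3, N7, N1 and C5 stay the atoms to read on the way through.

Where along that stretch does the top of the climb stand? The transition state comes at 31% of the stretch of the path in which the bonds change. How high is that top, the figure a synthetic chemist reads for any new reaction? The calculation puts the climb at a 9.1 kcal/mol barrier in electronic energy above the complex of the two partners at B3LYP-D3(BJ)/def2-SVP in the gas phase. Beside that figure stands an 8.9 kcal/mol barrier in electronic energy above the complex of the two partners at ωB97M-V/def2-TZVP//B3LYP-D3(BJ)/def2-SVP in the gas phase.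

Going by the bonds C3-N7 and N1-C5, is this transition state early or late? At the transition state the two forming bonds stand, on average, at 18% of their change in bond order; under 40% counts as early and over 60% as late, so it is early; the per cent of the stretch measures something else, the place on the way. Along the path the bonds change in one stage.

The ring atoms C3, N7, N1 and C5 are the ones to read again on the other side of the transition state: 74% into the stretch of the path in which the bonds change, the electronic energy at B3LYP-D3(BJ)/def2-SVP in the gas phase stands at 25.8 kcal/mol below the complex of the two partners; C3-N7 is 1.66 Å long (bond order 0.91), N1-C5 is 1.70 Å long (0.86). The path goes on beyond the point at 74% of that stretch: the energy there is still 55.4 kcal/mol above the minimum at the product end of the path. Overall, the calculation gives a -81.2 kcal/mol reaction energy in electronic energy between the minima at the two ends of the path at B3LYP-D3(BJ)/def2-SVP in the gas phase.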